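In the drawing `CO[CH2:3][CH2:9][S@:7](C)=[O:4]>>CO[CH:3]=[CH2:9].C[S:7][OH:4]`, a methoxy group and the hydrogen H3 sit on C3, and the neighbouring methylene carbon C9 carries the sulfur S7. In `CO[CH2:3][CH2:9][S@:7](C)=[O:4]`, S7 is a stereocentre bearing a methyl group and the oxygen O4, which is drawn double to sulfur. As drawn, from left to right, this step is a sulfoxide syn elimination. The step splits this one molecule into two. H3-C3 breaks, H3-O4 forms, and C9-S7 breaks in the same step. C3-C9 rises to a double bond. The alkene `[CH2:9]=[CH:3]OC`, a methyl vinyl ether, has the methoxy group on C3 and a methylene end at C9. In the second product, the sulfenic acid `C[S:7][OH:4]`, S7 has a single bond to O4, and O4 now bears the former H3. On geometries from B3LYP-D3(BJ)/def2-SVP throughout: electronic energies in the gas phase, with barriers from the reactant at its lowest located minimum. 38.2 kcal/mol at M06-2X/def2-TZVP, 39.6 kcal/mol at ωB97M-V/def2-TZVP: this step's barrier moves by +1.4 kcal/mol between the two. The class's own record, 65 steps computed alike: a median move of +1.6 kcal/mol, eight of ten from +1.2 kcal/mol to +1.8 kcal/mol: this step lies inside that span. Take the barrier at M06-2X/def2-TZVP of a next step computed alike and add the median of its class; the barrier at ωB97M-V/def2-TZVP should lie within 0.4 kcal/mol of that: of the steps counted, eight of ten or more bear that out. If nothing is added, this step's barrier at M06-2X/def2-TZVP is 1.4 kcal/mol off the one at ωB97M-V/def2-TZVP; once the median is added the distance is 0.2 kcal/mol (the sum: 39.8 kcal/mol): within the allowance. The 65 steps counted include this step.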